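A: One bond has to break and none has to form in `C[C:3]1(C)[O:9][CH:7]=[C:1]1c1ncco1>>C[C:3](C)=[C:1](c1ncco1)[CH:7]=[O:9]`: O9-C3 is lost. In the same step, O9-C7 rises to a double bond, C1-C3 rises to a double bond, and C7-C1 drops to a single bond.

B: What do those atoms carry in the drawing?

A: The reactant holds a four-membered ring of one oxygen and three carbons. C3 bears two methyl groups, C7 bears one hydrogen, and C1 bears a five-membered ring with a nitrogen and an oxygen in it. O9 is joined to both C3 and C7.

B: And in the product?

A: The ring of four is gone. C3 and C1 share a double bond, and C7 is the carbon of an aldehyde group, with O9 as its oxygen. The two methyl groups stay on C3, and the five-membered ring stays on C1.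

B: Does any atom leave or join?

A: None does: the atoms of the reactant are the atoms of the product. As drawn, from left to right, this step is a four-electron ring opening of a 2H-oxete.

B: Fix the terms for me, and then we walk the path from the reactant end.

A: What follows is electronic energy at B3LYP-D3(BJ)/def2-SVP in the gas phase, with each barrier counted from the minimum at the reactant end of the path, wherever nothing else is named. The bond orders are of Wiberg's kind, in the IAO basis.

B: Start with O9-C3, the bond that breaks. How long is it on the climb?

A: The point at 52% of the stretch of the path in which the bonds change has an electronic energy at B3LYP-D3(BJ)/def2-SVP in the gas phase of 21.8 kcal/mol above the minimum at the reactant end of the path, with 2.04 Å for O9-C3 (bond order 0.48).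

B: Where on the path is O9-C3 half changed?

A: O9-C3 is half changed at 54% of the stretch of the path in which the bonds change.

B: Where does the transition state lie?

A: The transition state comes at 61% of that stretch. Judged by how far the bond changes have come, the transition state is late.

B: How high does it stand?

A: The climb to it comes out as a 22.4 kcal/mol barrier above the minimum at the reactant end of the path, in electronic energy at B3LYP-D3(BJ)/def2-SVP in the gas phase. Beside that stands a 26.0 kcal/mol barrier above the minimum at the reactant end of the path, in electronic energy at ωB97M-V/def2-TZVP//B3LYP-D3(BJ)/def2-SVP in the gas phase. The path runs in one stage.

B: Now O9-C3 once more, on the descent. What length does it reach?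

A: The point at 96% of the stretch of the path in which the bonds change has an electronic energy at B3LYP-D3(BJ)/def2-SVP in the gas phase of 16.5 kcal/mol above the minimum at the reactant end of the path, with 2.38 Å for O9-C3 (bond order 0.12). From the point at 96% of that stretch the energy has 35.7 kcal/mol yet to fall to the minimum at the product end of the path. The step shows a reaction energy that comes to -19.2 kcal/mol between the minima at the two ends of the path, in electronic energy at B3LYP-D3(BJ)/def2-SVP in the gas phase.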